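Read off the drawing, the step is `COC(=O)[C:4]#[N+:6][N-:3]C.COC(=O)[C:8]#[N:5]>>COC(=O)[c:4]1[n:6][n:3](C)[c:8](C(=O)OC)[n:5]1`. The step drawn here, read from left to right, is a 1,3-dipolar cycloaddition of a nitrile imine to a cyano group.

On the left stand two separate molecules. One is the nitrile imine `C[N-:3][N+:6]#[C:4]C(=O)OC`, with a methyl ester group on its carbon end C4 and a methyl group on its nitrogen end N3; the formal positive charge stands on the central nitrogen N6 and the formal negative charge on N3. The other is methyl cyanoformate, `COC(=O)[C:8]#[N:5]`, whose cyano carbon C8 carries a methyl ester group, while the cyano nitrogen N5 carries no substituent and no formal charge. On the right stands one molecule, the triazole `COC(=O)[c:4]1[n:5][c:8](C(=O)OC)[n:3](C)[n:6]1`: a five-membered ring of three nitrogens and two carbons, drawn with no formal charges. Two bonds are new. C4-N5 forms between the carbon end of the nitrile imine and the cyano nitrogen, and N3-C8 forms between its nitrogen end and the cyano carbon. C4-N6 and N5-C8, triple bonds on the left, stand on the right as ring bonds, and no pair of atoms bonded on the left is parted on the right. In the orientation drawn, the ester-bearing carbons C4 and C8 are both bonded to N5, and the methyl-bearing N3 is bonded to C8.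

In this class two molecules become one; the geometries, the harmonic frequencies and the energies all come from one level, B3LYP-D3(BJ)/def2-SVP in the gas phase; both reaction energies are taken between the separate, relaxed molecules of the two sides, the reactant side's energy being taken off the product side's; free energies are for ideal gases at 298.15 K, each species at 1 atm. This step's reaction energy is -90.4 kcal/mol in electronic energy and -70.7 kcal/mol in free energy: a correction of +19.7 kcal/mol. +15.9 kcal/mol is the entropy term by itself: two freely moving molecules have become one, which trades translation and rotation for vibration; beside the entropy term stands +3.8 kcal/mol of zero-point energy and thermal enthalpy. Whatever the class, over 22,021 computed steps in which two molecules become one, the largest with 28 non-hydrogen atoms, the corrections centre on a median of +18.1 kcal/mol, with four in five between +16.1 kcal/mol and +19.7 kcal/mol; for a similar step of a class not counted here: add 18.1 kcal/mol to its electronic reaction energy; margin 2.0 kcal/mol. That margin comes from the classes counted, most of them cycloadditions, and does not hold for every class: many steps that join two molecules add only about 15 kcal/mol. In this one class 63 steps are counted: median correction +19.5 kcal/mol, four fifths of them between +18.5 kcal/mol and +20.3 kcal/mol; the step told here stands inside that range. The reaction energy in free energy of a further step of this class is estimated by its electronic reaction energy plus 19.5 kcal/mol, the margin being 1.0 kcal/mol (how far that range reaches from its median); a margin here is on the correction alone, not on the reaction energy's own accuracy. Here the rule by the count of molecules yields -72.3 kcal/mol and the calculation -70.7 kcal/mol: a gap of 1.6 kcal/mol, inside that rule's margin of 2.0 kcal/mol. The class's rule on this step: -90.4 kcal/mol plus 19.5 kcal/mol gives -70.9 kcal/mol, 0.2 kcal/mol from the computed -70.7 kcal/mol, inside the class's margin of 1.0 kcal/mol; the nearer estimate is the class's.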